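`Clc1cccc([C@H:9]([O:6][CH:3]=[CH2:1])[CH:8]=[CH2:5])c1`

Six atoms carry every change in this step, and at the saddle point they close into a ring in a chair shape: C1, C3, O6, C9, C8 and C5. The starting molecule is `Clc1cccc([C@H:9]([O:6][CH:3]=[CH2:1])[CH:8]=[CH2:5])c1`. O6 links the vinyl group C3, C1 to the carbon C9, which also bears the chlorophenyl ring and the second vinyl group C8, C5. The product is `Clc1cccc(/[CH:9]=[CH:8]\[CH2:5][CH2:1][CH:3]=[O:6])c1`. Reading one drawing against the other: C1-C5 forms and O6-C9 breaks. C3-O6 rises to a double bond, as does C9-C8. C1-C3 drops to a single bond, and so does C8-C5. The outcome is an aldehyde with a new alkene next to the aryl group.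

What has to be fixed before any energy is worth hearing? The convention: barriers are counted from the reactant at its lowest located minimum; unless something else is named they are given in electronic energy, in the gas phase, at B3LYP-D3(BJ)/def2-SVP. The saddle point and the minima on both sides were optimised there, and every other level is a single point on those geometries.

How high is the climb at the geometry's own level? The optimisation yields a barrier in electronic energy above the reactant at its lowest located minimum at B3LYP-D3(BJ)/def2-SVP in the gas phase that comes to 25.6 kcal/mol. And what is given back on the product side? The calculation finds a -19.8 kcal/mol reaction energy in electronic energy between the separate, relaxed molecules of the two sides at B3LYP-D3(BJ)/def2-SVP in the gas phase.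

How does the number stand once another level is put on those geometries? On the same geometries comes a barrier in electronic energy above the reactant at its lowest located minimum at PBE0-D3(BJ)/def2-SVP//B3LYP-D3(BJ)/def2-SVP in the gas phase that comes to 28.7 kcal/mol. Against the starting value, in electronic energy in the gas phase, the change from B3LYP-D3(BJ)/def2-SVP to PBE0-D3(BJ)/def2-SVP//B3LYP-D3(BJ)/def2-SVP raises the barrier, counted from the reactant at its lowest located minimum, by 3.1 kcal/mol.

What of the next family of levels? Its first member comes with a barrier in electronic energy above the reactant at its lowest located minimum at M06-2X/6-31G(d)//B3LYP-D3(BJ)/def2-SVP in the gas phase that comes to 31.8 kcal/mol. Stated as a difference, in electronic energy in the gas phase, the change from B3LYP-D3(BJ)/def2-SVP to M06-2X/6-31G(d)//B3LYP-D3(BJ)/def2-SVP raises the barrier, counted from the reactant at its lowest located minimum, by 6.2 kcal/mol. Its second member has a barrier in electronic energy above the reactant at its lowest located minimum at M06-2X/def2-TZVP//B3LYP-D3(BJ)/def2-SVP in the gas phase that comes to 32.7 kcal/mol. Here in electronic energy in the gas phase, the change from B3LYP-D3(BJ)/def2-SVP to M06-2X/def2-TZVP//B3LYP-D3(BJ)/def2-SVP raises the barrier, counted from the reactant at its lowest located minimum, by 7.1 kcal/mol.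

Two levels remain, again a pair. For the one, in electronic energy in the gas phase, the change from B3LYP-D3(BJ)/def2-SVP to ωB97X-D/6-311+G(d,p)//B3LYP-D3(BJ)/def2-SVP raises the barrier, counted from the reactant at its lowest located minimum, by 5.4 kcal/mol. For the other, in electronic energy in the gas phase, the change from B3LYP-D3(BJ)/def2-SVP to ωB97X-D/def2-TZVP//B3LYP-D3(BJ)/def2-SVP raises the barrier, counted from the reactant at its lowest located minimum, by 6.3 kcal/mol.

Does the reaction energy also depend on the level? One case for the sceptic is a -16.1 kcal/mol reaction energy in electronic energy between the separate, relaxed molecules of the two sides at M06-2X/def2-TZVP//B3LYP-D3(BJ)/def2-SVP in the gas phase.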